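`c1coc([C@@H:3]2[CH:7]=[CH:2][S:6]2)n1`

Take S6-C3, C7-C3, S6-C2 and C2-C7 in `c1coc([C@@H:3]2[CH:7]=[CH:2][S:6]2)n1>>c1coc(/[CH:3]=[CH:7]/[CH:2]=[S:6])n1`. S6-C3 has to break. C7-C3 rises to a double bond, S6-C2 rises to a double bond, and C2-C7 drops to a single bond. The reactant holds a four-membered ring of three carbon atoms and one sulfur atom, and the drawn product holds an open chain.

As drawn, from left to right, this step is a four-electron ring opening of a 2H-thiete.

What sits on the reacting atoms? The oxazole ring stands on C3, joined through the carbon between its nitrogen and its oxygen. C3 also carries one hydrogen, and C2 and C7 carry one hydrogen each. As drawn, the oxazole ring itself stays unchanged. The product chain runs from the oxazole ring through C3, C7 and C2 to S6, which ends up bonded to C2 alone.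

That leaves three open questions. How far has S6-C3 stretched at the saddle point? How much of the rebonding in the ring has happened by then? Which end of the breaking bond takes up electrons?

Start with the stretch. The optimised structures have S6-C3 at 1.91 Å at the reactant end of the path and S6-C3 at 2.46 Å at the transition state.

Now the rebonding. Here charges are IAO charges and bond orders are Wiberg bond orders in the IAO basis, at B3LYP-D3(BJ)/def2-SVP. The bond that opens the ring carries an S6-C3 bond order of 0.54 at the transition state, and S6-C3 has covered 49% of the way to its product bond order. Elsewhere in the ring the bonds carry an S6-C2 bond order of 1.33, a C7-C3 bond order of 1.21 and a C2-C7 bond order of 1.63.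

Where does this point lie between the two ends? The saddle point is central. The path has a single stage.

What about the electrons in the breaking bond? The calculation places S6 with a charge of 0.10 e at the reactant end of the path and S6 with a charge of -0.06 e at the transition state. At the other end of the bond it places C3 with a charge of -0.16 e at the reactant end of the path and C3 with a charge of -0.08 e at the transition state.

How high is the climb to the saddle point? The level is B3LYP-D3(BJ)/def2-TZVP//B3LYP-D3(BJ)/def2-SVP in the gas phase, the energies are given in electronic energy and a barrier is counted from the minimum at the reactant end of the path, unless something else is named. The computed path has a barrier of 14.9 kcal/mol in electronic energy above the minimum at the reactant end of the path at B3LYP-D3(BJ)/def2-TZVP//B3LYP-D3(BJ)/def2-SVP in the gas phase.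

Where does the step end? The open chain closes the path with a -13.6 kcal/mol reaction energy in electronic energy between the minima at the two ends of the path at B3LYP-D3(BJ)/def2-TZVP//B3LYP-D3(BJ)/def2-SVP in the gas phase. On the same geometries the more reliable ωB97M-V/def2-TZVP puts this step's barrier about 9 kcal/mol higher than B3LYP-D3(BJ)/def2-TZVP does, which would make it about 24 kcal/mol. ωB97M-V/def2-TZVP also gives this step a reaction energy of -5.9 kcal/mol.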